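Question: for the addition of `COC(=O)[C:9](C#N)=[N+:8]=[N-:2]` to `[CH2:7]=[CH:3]OC(C)=O`, follow the bond changes along the computed path and say where the transition state lies, in what order the new bonds appear and how high the barrier is.

Answer. Two bonds have to be made: C9-C7 forms and N2-C3 forms. No bond is broken outright. The labelled reaction is `COC(=O)[C:9](C#N)=[N+:8]=[N-:2].CC(=O)O[CH:3]=[CH2:7]>>COC(=O)[C@@:9]1(C#N)[N:8]=[N:2][C@H:3](OC(C)=O)[CH2:7]1`. In the first partner, `COC(=O)[C:9](C#N)=[N+:8]=[N-:2]`, the carbon C9 carries a methyl ester group and a cyano group and is doubly bonded to N8, which has a formal positive charge; N8 is in turn doubly bonded to the terminal N2, which has a formal negative charge. In the second partner, `CC(=O)O[CH:3]=[CH2:7]`, the carbon C3 carries the acetoxy group and is doubly bonded to the methylene carbon C7. The product `COC(=O)[C@@:9]1(C#N)[N:8]=[N:2][C@H:3](OC(C)=O)[CH2:7]1` joins C9 to the methylene end and N2 to the carbon with the acetoxy group. C9-N8 drops to a single bond. C7-C3 drops to a single bond as well. N8 and N2 are drawn with a double bond on either side of the arrow, and both formal charges are gone in the product. The product ring holds five members: C9, N8, N2, C3 and C7. At the transition state the reacting atoms likewise form a ring of five atoms, with the carbonyl group of the methyl ester s-cis to the C9-N8 bond.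

The drawn structures leave these questions open. Do the two new bonds appear one by one or as a pair? Where on the path does the energy maximum lie? How high is it?

Two conventions are needed for the walk along the path. On energies, barriers are counted from the complex of the two partners; unless something else is named they are given in electronic energy, in the gas phase, at B3LYP-D3(BJ)/def2-SVP. On the bonds, by bond order is meant the Wiberg bond order in the IAO basis, by charge the IAO charge.

Begin at the reactant end and look at the two gaps that have to close, from C9 to C7 and from N2 to C3. In the calculation, at 2% of the stretch of the path in which the bonds change the electronic energy at B3LYP-D3(BJ)/def2-SVP in the gas phase is 10.8 kcal/mol above the complex of the two partners, with C9-C7 at 2.62 Å (bond order 0.05), N2-C3 at 2.52 Å (0.05).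

The next thing to look for is the top of the profile. On its position, the transition state comes at 42% of the stretch of the path in which the bonds change. By the yardstick of bond change, judged by how far the bond changes have come, the transition state is early. The path's own maximum gives a barrier in electronic energy above the complex of the two partners at B3LYP-D3(BJ)/def2-SVP in the gas phase that comes to 23.0 kcal/mol. A single-point energy on the same geometries yields a barrier in electronic energy above the complex of the two partners at ωB97M-V/def2-TZVP//B3LYP-D3(BJ)/def2-SVP in the gas phase that comes to 25.7 kcal/mol.

Beyond the top, look again at the same two contacts, now at the product end of the stretch, where the five-membered ring of the product is the thing to recognise. There, at 98% of the stretch of the path in which the bonds change the electronic energy at B3LYP-D3(BJ)/def2-SVP in the gas phase is 10.1 kcal/mol below the complex of the two partners, with C9-C7 at 1.62 Å (bond order 0.93), N2-C3 at 1.61 Å (0.89).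

What remains is the order of the two new bonds. Each of them has its own midpoint of change on the path. For the carbon-carbon bond, C9-C7 is half changed at 51% of the stretch of the path in which the bonds change. For the nitrogen-carbon bond, N2-C3 is half changed at 51% of that stretch. As computed, along the path C9-C7 and N2-C3 change together.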